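`Cl[c:2]1o[cH:6][cH:4][cH:3]1.COC(=O)[C:5](F)=[CH2:7]`

Let us start on the board with the ring of six atoms in which the bonds change: C2, C3, C4, C6, C5 and C7. Four of them belong to the chlorofuran `Cl[c:2]1[cH:3][cH:4][cH:6]o1`, which carries its chlorine on C2. The other two are the alkene carbons, C5 and C7, of `[CH2:7]=[C:5](F)C(=O)OC` in the fluoro member and of `[CH2:7]=[C:5](Cl)C(=O)OC` in the chloro member. Two bonds form, C2-C7 and C6-C5. C3-C4 gains double-bond character, while C2-C3, C4-C6 and C7-C5 each drop to a single bond. Both transition states are endo, with the ester carbonyl s-cis to the reacting C7-C5 double bond.

What we change is the halogen on C5, fluorine in one member and chlorine in the other. The ester group stays on that carbon in both. So the change sits right on a reacting atom, where C6-C5 forms, and next to C7, the methylene end, where C2-C7 forms.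

That leaves us some open questions. What does swapping one halogen for the other do to the barrier? How far has each new bond come at the transition state? What charge sits on C5 and on C7? And where does the step end?

We need a convention for the energies: unless something else is named, an energy here is an electronic energy at ωB97M-V/def2-TZVP on geometries from B3LYP-D3(BJ)/def2-SVP in the gas phase, and a barrier is counted from the separated molecules. For the barrier itself, going from the fluoro member to the chloro member lowers the barrier in electronic energy above the separated molecules at ωB97M-V/def2-TZVP//B3LYP-D3(BJ)/def2-SVP in the gas phase by 1.6 kcal/mol, from 19.7 kcal/mol to 18.1 kcal/mol.

Now we look inside the two transition states, and for that we fix our terms: the charges are IAO charges and the bond orders are of Wiberg's kind, in the IAO basis, at B3LYP-D3(BJ)/def2-SVP. We take C6-C5 now, the new bond on the carbon that carries the halogen. C6-C5 has covered 35% of the way to its product bond order at the transition state of the fluoro member, and C6-C5 has covered 30% of the way to its product bond order at the transition state of the chloro member.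

We move along the ring to the other new bond, C2-C7, and to the two furan carbons that take part in the new bonds. The two members are about the same in the share of its change in bond order that C2-C7 has made, the charge on C2 and the charge on C6, all at the transition state. Taking the two new bonds within one member, at the transition state of the chloro member, C6-C5 is less advanced than C2-C7.

Next we come back to the carbon with the halogen, and the calculation finds that the charge on C5 at the transition state of the chloro member, -0.11 e, is more negative than that at the transition state of the fluoro member, 0.20 e. At its neighbour, the methylene end, the charge on C7 at the transition state of the fluoro member, -0.30 e, is more negative than that at the transition state of the chloro member, -0.26 e.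

Where on the path do these saddle points sit? The transition state is central in both members.

Both members end in a bridged product such as `COC(=O)[C@@:5]1(F)[CH2:7][C@@:2]2(Cl)[CH:3]=[CH:4][C@@H:6]1O2`, with the oxygen spanning C2 and C6, chlorine still on C2, and the ester group and the halogen on C5. For the energy of the whole step, the reaction energy in electronic energy between the separate, relaxed molecules of the two sides at ωB97M-V/def2-TZVP//B3LYP-D3(BJ)/def2-SVP in the gas phase for the fluoro member, -17.0 kcal/mol, and that for the chloro member, -17.7 kcal/mol, are about the same.

We close on a second look at the barrier: the barrier in electronic energy above the separated molecules at B3LYP-D3(BJ)/def2-SVP in the gas phase for the fluoro member, 16.1 kcal/mol, is higher than that for the chloro member, 13.9 kcal/mol.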